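`C=[C:6](O)/[C:2](N)=[N:9]/C`

What does swapping the hydroxy group on C6 for an acetyl group do to the height of this rearrangement's barrier?

I start with the structures. The hydroxy member is `C=[C:6](O)/[C:2](N)=[N:9]/C`. The acetyl member is `C=[C:6](C(C)=O)/[C:2](N)=[N:9]/C`. I compare them atom by atom. The terminal methylene, the amino group on C2 and the methyl group on N9 are there in both. The one thing changed is the group on C6.

Now the step itself. For the hydroxy member it reads `C=[C:6](O)/[C:2](N)=[N:9]/C>>C=[C:6](O)[N:9](C)[C-:2]=[NH2+]`. C6 starts out attached to C2. It ends up attached to N9. That means C6-N9 forms and C2-C6 breaks. C6 takes part in both events. C2, C6 and N9 are the reacting atoms, and at the transition state they form a ring of three atoms. I note where the varied group sits: directly on the migrating carbon, an atom that gains one bond and gives up another.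

My open questions are these. How high is the barrier in each member? How far has each of the two bonds come at the saddle point? Where does the step end in energy?

I need an energy convention before any number: barriers are counted from the minimum at the reactant end of the path; unless something else is named they are given in electronic energy, in the gas phase, at ωB97M-V/def2-TZVP//B3LYP-D3(BJ)/def2-SVP. With that fixed, I take the barriers, and the calculation finds that from the hydroxy member to the acetyl member the barrier in electronic energy above the minimum at the reactant end of the path at ωB97M-V/def2-TZVP//B3LYP-D3(BJ)/def2-SVP in the gas phase goes down by 5.7 kcal/mol, from 75.2 kcal/mol to 69.5 kcal/mol.

Next I look at each transition state. I need a measure of bond progress: the bond orders are of Wiberg's kind, in the IAO basis, at B3LYP-D3(BJ)/def2-SVP. The varied group stands on C6, and both changing bonds involve C6. I ask about the pair in each member. In the hydroxy case, at the transition state of the hydroxy member, C2-C6 is less advanced than C6-N9. In the acetyl case, at the transition state of the acetyl member, C6-N9 is further along than C2-C6. Where on the path does the saddle point lie? Here the transition state is central in both members.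

What about the geometry and the evenness of the bond changes? Set side by side, the two members are about the same in the C6-N9 distance, the C2-C6 distance, the mean share of their change in bond order that the two forming and breaking bonds have made and the synchronicity, all at the transition state.

Now the end of the step. The products are `C=C(O)N(C)[C-]=[NH2+]` and `C=C(C(C)=O)N(C)[C-]=[NH2+]`, each drawn with a carbon bearing a negative formal charge next to a positively charged nitrogen. As for their energies, the reaction energy in electronic energy between the minima at the two ends of the path at ωB97M-V/def2-TZVP//B3LYP-D3(BJ)/def2-SVP in the gas phase for the hydroxy member, 24.8 kcal/mol, is lower than that for the acetyl member, 27.5 kcal/mol.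

One check remains: the barriers at the level of the geometries. The optimised path of the hydroxy member shows a 75.0 kcal/mol barrier in electronic energy above the minimum at the reactant end of the path at B3LYP-D3(BJ)/def2-SVP in the gas phase for the hydroxy member. The other one comes to a 67.2 kcal/mol barrier in electronic energy above the minimum at the reactant end of the path at B3LYP-D3(BJ)/def2-SVP in the gas phase for the acetyl member.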